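Which bonds have to be made and broken, label by label, in `O=[C:5]=[CH:8]F.C1CCC/[CH:7]=[CH:3]/CC1>>O=[C:5]1[C@@H:8](F)[C@@H:7]2CCCCCC[C@@H:3]12`, and what barrier does the calculation give for this step?

As drawn, from left to right, this step is a [2+2] cycloaddition of a ketene with an alkene to a cyclobutanone.

Two bonds have to be made: C8-C7 forms and C5-C3 forms. Nothing has to break outright. C8-C5 drops to a single bond and C3-C7 drops to a single bond, and each of these is a double bond on the left of the arrow. No hydrogen changes its atom, and no formal charge is drawn on either side.

The left side holds two molecules. `O=[C:5]=[CH:8]F` is fluoroketene: the oxygen, C5 and C8 stand in a row, with C5 doubly bonded to both neighbours. C5 carries nothing beyond these two neighbours, while C8 bears one fluorine and one hydrogen. `[CH:7]1=[CH:3]/CCCCCC/1` is a cyclooctene, an eight-membered carbon ring with one double bond, C3-C7, drawn trans. C3 and C7 each bear one hydrogen and one methylene group of the ring, and six methylene groups link them the long way round. Fluorine is therefore the one substituent on the four reacting carbons that is neither hydrogen nor part of a ring or of the carbonyl group.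

The new feature of the product is a four-membered ring of C5, C8, C7 and C3, fused to the eight-membered ring along C3-C7. C5 is now a ring ketone carbon, and C8 bears the fluorine and hydrogen within that ring. C8, C7 and C3 are drawn as three defined stereocentres.

Both barriers are electronic energies in the gas phase, counted from the complex of the two partners, on geometries from B3LYP-D3(BJ)/def2-SVP. Counted from the separated molecules this step's barrier at B3LYP-D3(BJ)/def2-SVP is 1.0 kcal/mol: the two first bind to a complex 0.4 kcal/mol below them, and it is from that complex that the climb to the saddle point starts; so the barriers here count from it. Keep basis-set superposition in mind: with a double-zeta basis, partners that sit close use each other's basis functions, so the complex and the saddle point both come out a few kcal/mol too low relative to the separated molecules. 1.4 kcal/mol at B3LYP-D3(BJ)/def2-SVP, 4.1 kcal/mol at ωB97M-V/def2-TZVP: this step's barrier moves by +2.7 kcal/mol between the two. Over 94 steps of the class, computed alike, that change has a median of +3.8 kcal/mol; its middle eight tenths run from +2.8 kcal/mol to +5.1 kcal/mol: this step lies under the lower end of that span. In eight of ten or more of these steps the class's median, added to the barrier at B3LYP-D3(BJ)/def2-SVP, gave the barrier at ωB97M-V/def2-TZVP to within 1.3 kcal/mol: on a next step of the class computed alike allow for that much. For this step the sum is 5.2 kcal/mol and the barrier at ωB97M-V/def2-TZVP 4.1 kcal/mol: 1.1 kcal/mol apart, within the allowance; the allowance is the longer of the span's two sides, so a step beyond the span's nearer end can still lie within the allowance; taken as it is, the barrier at B3LYP-D3(BJ)/def2-SVP misses that at ωB97M-V/def2-TZVP by 2.7 kcal/mol; this step is itself among the 94 steps counted.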